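Look first at what sits around the reacting atoms in `[H]/[O+]=[N:4]/[N:1]([C-:2]=C)[CH2:6]C`. N1 carries three things: the ethyl group through its methylene carbon C6, the vinyl carbon C2 with its formal negative charge, and N4, which is drawn double-bonded to a protonated, formally positive oxygen. In the product `C=[C:2](/[N:1]=[N:4]/O)[CH2:6]C` the ethyl group stands on C2 and both formal charges are gone. Which bonds have to change? C6-N1 breaks and C6-C2 forms, a shift of the ethyl group to the neighbouring atom.

What would you expect from the drawing alone? The forecaster reasoned that the shift would cancel both formal charges at once, and it reasoned that this should keep the barrier down. It also expected some cost, since the migrating carbon would have to keep partial bonding to both ends. The forecaster pictured an unsymmetric bridge at the transition state. It argued that the bond to nitrogen should loosen more readily than the bond to the vinyl carbon could form, so the breaking bond should be stretched while the forming one should still be long.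

Now to the saddle point itself. The optimised structure has C6-C2 at 2.34 Å and C6-N1 at 2.06 Å at the transition state. On the forming contact: the forecast of 2.20 Å for C6-C2 was 0.14 Å too short, which counts as a hit. The forecast of 1.98 Å for C6-N1 was 0.08 Å too short, which counts as a hit.

How far has each bond come? A word on the yardstick: bond orders are Wiberg bond orders in the IAO basis and charges are IAO charges, at B3LYP-D3(BJ)/def2-SVP. By that yardstick, C6-N1 has made 64% of its change in bond order at the transition state, while C6-C2 has made 28% of its change in bond order. As for the two bonds side by side, the blind forecast that C6-N1 would be further along than C6-C2 at the transition state holds: C6-N1 is further along than C6-C2 at the transition state. Followed from end to end, along the path C6-N1 changes before C6-C2, and the path runs in one stage.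

How high is the climb? For the energies, the level is ωB97M-V/def2-TZVP//B3LYP-D3(BJ)/def2-SVP in the gas phase and the energies are given in electronic energy, unless something else is named; a barrier is counted from the minimum at the reactant end of the path. The calculation finds a barrier of 39.8 kcal/mol in electronic energy above the minimum at the reactant end of the path at ωB97M-V/def2-TZVP//B3LYP-D3(BJ)/def2-SVP in the gas phase. Where does the step end? It closes with a -60.1 kcal/mol reaction energy in electronic energy between the minima at the two ends of the path at ωB97M-V/def2-TZVP//B3LYP-D3(BJ)/def2-SVP in the gas phase. Back to the height of the saddle point, where the blind forecast of 18.0 kcal/mol for the barrier in electronic energy above the minimum at the reactant end of the path at ωB97M-V/def2-TZVP//B3LYP-D3(BJ)/def2-SVP in the gas phase was 21.8 kcal/mol too low.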